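In the reaction as drawn, `c1ccc([C:8](/[CH:9]=[CH:3]/COC[CH:1]=[CH2:5])=[CH2:6])nc1>>c1ccc([C:8]2=[CH:9][C@H:3]3COC[C@@H:1]3[CH2:5][CH2:6]2)nc1`, a pyridine ring stands on C8, bound through the ring carbon next to its nitrogen, and a methylene group of an ether chain stands on C3. The step drawn here, read from left to right, is an intramolecular Diels-Alder reaction. The reactant is an open-chain ether with an unsaturated arm on each side of its oxygen. One arm holds the diene, which runs through C6, C8, C9 and C3, with its double bonds at C8-C6 and C3-C9; C6 is a methylene end, and C9 and C3 each carry one hydrogen. The other arm ends in the alkene C1-C5, in which C1 carries one hydrogen and C5 is a methylene end. A tether of three atoms, methylene, oxygen and methylene, links C3 to C1. The product is a bicyclic ether that bears the pyridine ring on one alkene carbon. Besides the pyridine ring, it holds a six-membered carbocycle and a five-membered ring of four carbons and one oxygen. Two bonds are new on the product side: C3-C1 and C6-C5. The new bond C3-C1 is the one shared by the two rings, and each of its carbons is a stereocentre bearing one hydrogen. The new bond C6-C5 joins the two methylene ends. No bond of the reactant is gone outright: C3-C9, C8-C6 and C1-C5 each drops to a single bond, and C9-C8 rises to a double bond. Each reaction energy is taken between the reactant and the product, each at its lowest located minimum; one set of geometries, optimised at B3LYP-D3(BJ)/def2-SVP, serves both levels; all energies are electronic energies in the gas phase. From M06-2X/def2-TZVP to ωB97M-V/def2-TZVP this step's reaction energy goes from -36.8 kcal/mol to -39.6 kcal/mol; the shift is -2.8 kcal/mol. For this class (360 counted steps), the same change of level shifts the reaction energy by -3.2 kcal/mol in the median, by -4.0 kcal/mol to -2.5 kcal/mol in eight of ten; among those counted, this step lies inside that span. With a further step of this class in hand, the reaction energy at ωB97M-V/def2-TZVP is estimated as the one at M06-2X/def2-TZVP less 3.2 kcal/mol, usually to within 0.8 kcal/mol, that span's farthest reach from its median; what the margin covers is the shift's spread among the counted steps, not the error of either level. This step by the rule: -36.8 kcal/mol less 3.2 kcal/mol comes to -40.0 kcal/mol; the calculation at ωB97M-V/def2-TZVP has -39.6 kcal/mol; the difference, 0.4 kcal/mol, is inside the margin.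

How often such an estimate holds was counted on some computed cases of the class; for further cases it may hold less often.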